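Start from what is drawn. In `CC(C)[C:4]#[N+:3][O-:5]` an isopropyl group sits on C4, N3 is the next atom along, and O5 is the far end. In the alkyne `CS[C:8]#[CH:6]` a methylthio group sits on C8, and C6 carries only a hydrogen. Both paths start from these same two molecules, and both close a five-membered ring containing C4, N3, O5, C6 and C8, so the fork is purely about orientation.

Orientation one, the substituted carbon at oxygen path: `CC(C)[C:4]#[N+:3][O-:5].CS[C:8]#[CH:6]>>CS[c:8]1[o:5][n:3][c:4](C(C)C)[cH:6]1`. Here C4-C6 forms and O5-C8 forms, giving `CSc1cc(C(C)C)no1`. Orientation two, the substituted carbon at carbon path: `CC(C)[C:4]#[N+:3][O-:5].CS[C:8]#[CH:6]>>CS[c:8]1[c:4](C(C)C)[n:3][o:5][cH:6]1`. Here C4-C8 forms and O5-C6 forms, giving `CSc1conc1C(C)C`.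

Which way round should it go? The forecaster reasoned that the sulfur on C8 would donate a lone pair into the triple bond, and that the alkyne would react mainly through its highest occupied orbital. It expected that this orbital would have its largest coefficient on C6. The forecaster thought that the accepting orbital of the nitrile oxide would be largest on C4, so the best overlap should join C4 to C6. The forecaster argued that the reverse orientation would mismatch the large coefficients and develop less bonding. It reasoned as well that the isopropyl group and the methylthio group would come into close contact if C4 met C8. The forecaster expected that the two effects would add, and that the substituted carbon at oxygen path would have the lower barrier by a clear gap.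

The setting, unless another is named: electronic energy, ωB97M-V/def2-TZVP//B3LYP-D3(BJ)/def2-SVP, the gas phase, with a barrier measured from the separated molecules.

Concerning the order of the two barriers, the blind forecast that the substituted carbon at oxygen path would have the lower barrier does not hold: the barrier in electronic energy above the separated molecules at ωB97M-V/def2-TZVP//B3LYP-D3(BJ)/def2-SVP in the gas phase on the substituted carbon at carbon path, 12.6 kcal/mol, is lower than that on the substituted carbon at oxygen path, 14.8 kcal/mol. The blind forecast of 3.0 kcal/mol for the gap by which the substituted carbon at oxygen path would lie below the other, both barriers taken in electronic energy above the separated molecules at ωB97M-V/def2-TZVP//B3LYP-D3(BJ)/def2-SVP in the gas phase, came out 5.2 kcal/mol too large.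

Putting the two paths next to each other, the substituted carbon at carbon path is favoured over the substituted carbon at oxygen path, of the paths computed. In numbers, the barrier in electronic energy above the separated molecules at ωB97M-V/def2-TZVP//B3LYP-D3(BJ)/def2-SVP in the gas phase of the substituted carbon at carbon path lies 2.2 kcal/mol below that of the substituted carbon at oxygen path. This verdict belongs to ωB97M-V/def2-TZVP; the levels tried split on which path they name.

Now the transition states themselves, each with the reacting atoms in a ring of five atoms. For the bonds, the bond orders are of Wiberg's kind, in the IAO basis, at B3LYP-D3(BJ)/def2-SVP. Taking the first orientation, C4-C6 has covered 25% of the way to its product bond order at the transition state of the substituted carbon at oxygen path, and O5-C8 has covered 12% of the way to its product bond order. On average the two forming bonds stand at 18% of their change in bond order. That structure has a synchronicity of 0.63 at the transition state of the substituted carbon at oxygen path.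

Taking the second orientation, C4-C8 has covered 21% of the way to its product bond order at the transition state of the substituted carbon at carbon path, and O5-C6 has covered 20% of the way to its product bond order. At the transition state of the substituted carbon at carbon path, C4-C8 and O5-C6 are about equally far along. On average the two forming bonds stand at 20% of their change in bond order at the transition state of the substituted carbon at carbon path. That structure has a synchronicity of 0.98 at the transition state of the substituted carbon at carbon path.

Where do the two saddle points sit along their paths? The transition state is early in both paths. Setting the forming bonds side by side, the mean share of their change in bond order that the two forming bonds have made at the transition state of the substituted carbon at oxygen path, 18%, and that at the transition state of the substituted carbon at carbon path, 20%, are about the same. As for the balance between the two forming bonds, the synchronicity at the transition state of the substituted carbon at oxygen path, 0.63, is smaller than that at the transition state of the substituted carbon at carbon path, 0.98.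

Turning to the two ring products, the reaction energy in electronic energy between the separate, relaxed molecules of the two sides at ωB97M-V/def2-TZVP//B3LYP-D3(BJ)/def2-SVP in the gas phase on the substituted carbon at carbon path, -82.6 kcal/mol, is higher than that on the substituted carbon at oxygen path, -84.2 kcal/mol.

One more look, with the method behind the geometries: the barrier in electronic energy above the separated molecules at B3LYP-D3(BJ)/def2-SVP in the gas phase on the substituted carbon at oxygen path, 7.9 kcal/mol, and that on the substituted carbon at carbon path, 8.1 kcal/mol, are about the same.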